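`C[Si](C)(C)C[C@@H:7]1[CH:6]=[CH:4][C:8]1=O>>C[Si](C)(C)C/[CH:7]=[CH:6]\[CH:4]=[C:8]=O` and `C[Si](C)(C)O[C@@H:7]1[CH:6]=[CH:4][C:8]1=O>>C[Si](C)(C)O/[CH:7]=[CH:6]\[CH:4]=[C:8]=O`.

The two reactions shown share their class: either one, taken from left to right as drawn, is an electrocyclic ring opening of a cyclobutenone to a vinylketene.

The single change between the two structures is the group on C7: the (trimethylsilyl)methyl member has a methylene carbon bonded to C7, and the trimethylsiloxy member has an oxygen atom in that place, with the trimethylsilyl unit one atom out in both. On the left-hand side of each reaction I see a cyclobutenone, a four-membered ring of C4, C6, C7 and C8: C8 is the ketone carbon, C4 and C6 share the ring double bond, and C7 is the saturated ring carbon joined to C8. On the right-hand side the ring is gone, and an open chain runs from C7 through C6 and C4 to C8, which ends as the ketene carbon. In both reactions C8-C7 breaks. C6-C7 rises to a double bond, C8-C4 rises to a double bond, and C4-C6 drops to a single bond. The changed group sits directly on an atom whose bonds change, on both sides: on the left C7 is one end of the bond that breaks, and on the right C7 is one end of the double bond to C6.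

The four reaction energies are electronic energies, computed at B3LYP-D3(BJ)/def2-SVP; structures are not part of the comparison: reactants and products are the gas-phase ones in both media; right-hand side less left-hand side, taken between the reactant and the product, each at its lowest located minimum: that is either member's reaction energy; reaction energies are ranked with their signs, the more negative being the lower, and not ranked at 1.0 kcal/mol or less apart.

In the gas phase the reaction energy of the (trimethylsilyl)methyl member is -7.0 kcal/mol and that of the trimethylsiloxy member -10.7 kcal/mol; the difference comes to 3.7 kcal/mol, and the lower value belongs to the trimethylsiloxy member.

In a conductor-like polarizable continuum model of acetonitrile, -5.6 kcal/mol is computed as the reaction energy of the (trimethylsilyl)methyl member, -9.6 kcal/mol as that of the trimethylsiloxy member, so that the trimethylsiloxy member lies 4.0 kcal/mol lower.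

The trimethylsiloxy member's reaction energy less the (trimethylsilyl)methyl member's equals the energy of an exchange on paper, in which the trimethylsiloxy member's reaction runs forwards and the (trimethylsilyl)methyl member's backwards.

Between the gas phase and the conductor-like model of acetonitrile the shifts in reaction energy are +1.4 kcal/mol for the (trimethylsilyl)methyl member, +1.1 kcal/mol for the trimethylsiloxy member; with its sign, the difference is -3.7 kcal/mol before and -4.0 kcal/mol after the change, 0.3 kcal/mol apart.

The count for this class covers 275 pairs built from 256 reactions: 0.5 kcal/mol is the median size of a difference's change, 1.8 kcal/mol that of a reaction energy's shift; in eight pairs out of ten the change is 1.0 kcal/mol or less; a lower member is named in the gas phase in 198 pairs; in the conductor-like model of acetonitrile that member stays lower in 184, gives way in none, and the call is too close in 14; that count includes this pair.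

If a further pair from the class is to be judged, the difference in the conductor-like model of acetonitrile can be put equal to the one in the gas phase, a rule that is off by 1.0 kcal/mol or less eight times out of ten; of the 198 ranked pairs the ranking survives in 184; the 0.5 kcal/mol of a difference compares with 1.8 kcal/mol for a reaction energy on its own: at least double; what is measured is the change of medium, not the error of the continuum model.

In this pair the difference changes by 0.3 kcal/mol, within the rule's 1.0 kcal/mol; the trimethylsiloxy member stays the lower member, in the gas phase and in the conductor-like model of acetonitrile.

How often such an estimate holds was counted on some computed cases of the class; for further cases it may hold less often.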